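The case concerns a small open-chain molecule, and the reaction as drawn is `CC(=O)OC[C:5]#[N+:9][N-:6]/[CH:7]=[N:2]/C>>CC(=O)OC[c:5]1[n:2](C)[cH:7][n:6][n:9]1`. On the left, C5 carries a methylene group that links it to the oxygen of an acetate ester, and C5 is tied by a formal triple bond to N9, which bears the positive charge. N9 is joined to N6, which bears the negative charge. N6 is joined to C7, which carries a hydrogen, and C7 is tied by a double bond to N2, which carries a methyl group. The two ends of this chain are therefore C5 and N2, each with its own substituent, and the new bond C5-N2 forms between them. The product `CC(=O)OC[c:5]1[n:9][n:6][cH:7][n:2]1C` has, as drawn, a ring of five atoms: C5, N2, C7, N6 and N9. With its bonds written out in localised form, N6-C7 rises to a double bond, C5-N9 drops to a double bond and C7-N2 drops to a single bond.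

The step drawn here, read from left to right, is a ring closure of an N-imidoyl nitrile imine to a 4H-1,2,4-triazole.

The saddle point and the minima on both sides were optimised at B3LYP-D3(BJ)/def2-SVP, and each further level discussed here is a single point on those geometries. Two questions are open. How high is the barrier to closing C5-N2, and how much energy separates the open chain from the ring? A third question follows from the choice of levels: how far do these numbers differ from one level to another?

In what comes next, unless something else is named, barriers are counted from the reactant at its lowest located minimum and given in electronic energy, in the gas phase, at B3LYP-D3(BJ)/def2-SVP. The climb to the saddle point comes out as a barrier of 5.0 kcal/mol in electronic energy above the reactant at its lowest located minimum at B3LYP-D3(BJ)/def2-SVP in the gas phase. For the step as a whole, the calculation has a reaction energy of -58.2 kcal/mol in electronic energy between the reactant and the product, each at its lowest located minimum at B3LYP-D3(BJ)/def2-SVP in the gas phase.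

The first comparison keeps the basis set and removes the dispersion term. Here the closure meets a barrier of 5.5 kcal/mol in electronic energy above the reactant at its lowest located minimum at B3LYP/def2-SVP//B3LYP-D3(BJ)/def2-SVP in the gas phase. At B3LYP-D3(BJ)/def2-SVP, in electronic energy, the D3(BJ) dispersion term moves the barrier, counted from the reactant at its lowest located minimum, by 0.5 kcal/mol: the two values count as about the same. The ring then lies at a reaction energy of -57.1 kcal/mol in electronic energy between the reactant and the product, each at its lowest located minimum at B3LYP/def2-SVP//B3LYP-D3(BJ)/def2-SVP in the gas phase.

A different functional on the same basis set is the next case. On those same geometries, the closure faces a barrier of 4.9 kcal/mol in electronic energy above the reactant at its lowest located minimum at PBE0-D3(BJ)/def2-SVP//B3LYP-D3(BJ)/def2-SVP in the gas phase. Going from B3LYP-D3(BJ)/def2-SVP to PBE0-D3(BJ)/def2-SVP//B3LYP-D3(BJ)/def2-SVP, in electronic energy in the gas phase, moves the barrier, counted from the reactant at its lowest located minimum, by 0.1 kcal/mol: the two values count as about the same. For the whole step, this calculation has a reaction energy of -64.4 kcal/mol in electronic energy between the reactant and the product, each at its lowest located minimum at PBE0-D3(BJ)/def2-SVP//B3LYP-D3(BJ)/def2-SVP in the gas phase.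

The remaining case returns to the original functional and exchanges the basis set. The saddle point stands at a barrier of 4.3 kcal/mol in electronic energy above the reactant at its lowest located minimum at B3LYP-D3(BJ)/6-31G(d)//B3LYP-D3(BJ)/def2-SVP in the gas phase. Going from B3LYP-D3(BJ)/def2-SVP to B3LYP-D3(BJ)/6-31G(d)//B3LYP-D3(BJ)/def2-SVP, in electronic energy in the gas phase, moves the barrier, counted from the reactant at its lowest located minimum, by 0.7 kcal/mol: the two values count as about the same. The ring, finally, comes with a reaction energy of -59.6 kcal/mol in electronic energy between the reactant and the product, each at its lowest located minimum at B3LYP-D3(BJ)/6-31G(d)//B3LYP-D3(BJ)/def2-SVP in the gas phase.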